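`[CH3:9][OH:4].Fc1cc(F)cc([C:5](C(F)F)=[O:8])c1`

The bonds that have to be made and broken all involve H9 or H4, which are named after the labelled atoms they start on in the reaction as drawn: `[CH3:9][OH:4].Fc1cc(F)cc([C:5](C(F)F)=[O:8])c1>>[CH2:9]=[O:4].Fc1cc(F)cc([C@@H:5](C(F)F)[OH:8])c1`. The step drawn here, read from left to right, is an uncatalysed transfer of two hydrogens from an alcohol to a carbonyl group. Two bonds form, H9-C5 and H4-O8, and two break, H9-C9 and O4-H4.

The alcohol, `[CH3:9][OH:4]`, is methanol. Its carbon C9 bears three hydrogens, H9 among them, and is joined to O4, which bears H4. The carbonyl partner, `[O:8]=[C:5](c1cc(F)cc(F)c1)C(F)F`, is a ketone. Its carbonyl carbon C5 is double-bonded to O8 and carries no hydrogen. The two remaining substituents on C5 are a difluoromethyl group, whose carbon bears two fluorines and one hydrogen, and a benzene ring with a fluorine at each of the two positions meta to the ring carbon joined to C5. H9 passes from carbon C9 to carbon C5, and H4 passes from oxygen O4 to oxygen O8. The bonds of the difluoromethyl group and of the benzene ring stay as drawn on both sides of the reaction.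

Across the step, C9-O4 rises to a double bond and C5-O8 drops to a single bond. The products are formaldehyde, `[CH2:9]=[O:4]`, in which C9 retains two hydrogens, and the secondary alcohol `[OH:8][C@@H:5](c1cc(F)cc(F)c1)C(F)F`, drawn as one enantiomer, in which C5 now bears the former H9 and is a stereocentre, and O8 bears the former H4.

Electronic energies in the gas phase, barriers from the separated molecules; both levels on geometries from B3LYP-D3(BJ)/def2-SVP. Between B3LYP-D3(BJ)/def2-SVP and ωB97M-V/def2-TZVP this step's barrier moves by +9.2 kcal/mol: from 21.2 kcal/mol to 30.4 kcal/mol. The 75 steps of its class computed alike show +9.1 kcal/mol in the median for that change, eight of ten between +8.6 kcal/mol and +9.8 kcal/mol: this step lies inside that span. The barrier at B3LYP-D3(BJ)/def2-SVP with the class's median added came within 0.7 kcal/mol of the barrier at ωB97M-V/def2-TZVP in eight of ten or more of these steps: allow for as much on a next step of the class. For this step the sum is 30.3 kcal/mol and the barrier at ωB97M-V/def2-TZVP 30.4 kcal/mol: 0.1 kcal/mol apart, within the allowance; taken as it is, the barrier at B3LYP-D3(BJ)/def2-SVP misses that at ωB97M-V/def2-TZVP by 9.2 kcal/mol; this step is one of the 75 steps counted.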